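Let us start with what you can read straight off the drawing. Here is one partner: `C/[N:7]=[N+:6](\C)[N-:4]c1ccc(Br)cc1`. Walk along its nitrogen chain with me. N7 carries a methyl group and is drawn with a double bond to N6. N6 carries the other methyl group and bears the formal plus charge. N4 bears the formal minus charge and carries the phenyl ring, and that ring has a bromine atom at its para position. Here is the other partner: `Br[C:9]#[CH:2]`. C9 carries a bromine atom, C2 carries a hydrogen, and a triple bond joins the two. Each end of the nitrogen chain has a group on it, but only one end of the triple bond does. Now set both partners beside the product: `C/[N:7]=[N+:6](\C)[N-:4]c1ccc(Br)cc1.Br[C:9]#[CH:2]>>C[N:7]1[N:6](C)[N:4](c2ccc(Br)cc2)[CH:2]=[C:9]1Br`.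

As drawn, from left to right, this step is a 1,3-dipolar cycloaddition of an azimine to an alkyne.

What must change? Read the labels. Two bonds form: N7-C9 joins the methyl-bearing end of the chain to the bromine-bearing carbon, and N4-C2 joins the phenyl-bearing end to the hydrogen-bearing carbon. N7-N6 drops to a single bond. C9-C2 is drawn triple on the left and double on the right. The new ring holds the three nitrogens and the two carbons, five atoms in all. C9 keeps its bromine atom and is now bonded to N7. The formal charges on N6 and N4 are gone in the product as drawn.

You have the structures, so let us walk the path. You need two conventions for the walk. The level is B3LYP-D3(BJ)/def2-SVP in the gas phase and the energies are given in electronic energy, unless something else is named; a barrier is counted from the complex of the two partners. Bond orders are Wiberg bond orders in the IAO basis and charges are IAO charges.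

Keep your eye on N7-C9 and N4-C2. 25% into the stretch of the path in which the bonds change, the electronic energy at B3LYP-D3(BJ)/def2-SVP in the gas phase stands at 15.6 kcal/mol above the complex of the two partners; N7-C9 is 2.27 Å long (bond order 0.20), N4-C2 is 2.36 Å long (0.17).

Where does the transition state lie? The transition state lies at 38% of the stretch of the path in which the bonds change. And how do you class it? Judged by how far the bond changes have come, the transition state is early. How high does it stand? The calculation gives a barrier of 17.6 kcal/mol in electronic energy above the complex of the two partners at B3LYP-D3(BJ)/def2-SVP in the gas phase. Right beside it stands a barrier of 20.0 kcal/mol in electronic energy above the complex of the two partners at ωB97M-V/def2-TZVP//B3LYP-D3(BJ)/def2-SVP in the gas phase.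

The path has a single stage.

Now look at N7-C9 and N4-C2 once more. 75% into the stretch of the path in which the bonds change, the electronic energy at B3LYP-D3(BJ)/def2-SVP in the gas phase stands at 7.0 kcal/mol below the complex of the two partners; N7-C9 is 1.66 Å long (bond order 0.87), N4-C2 is 1.84 Å long (0.74).

Mind you, the point at 75% of that stretch is not the path's end: its energy stands 40.3 kcal/mol above the minimum at the product end of the path. The calculation gives a reaction energy in electronic energy between the minima at the two ends of the path at B3LYP-D3(BJ)/def2-SVP in the gas phase that comes to -47.3 kcal/mol.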